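What bonds must be made and broken to take the left side of `C[C:7](=[CH2:1])[N-:4][N+:2]#[C:5]C1CCC1>>C[C:7]1=[N:4][N:2]=[C:5](C2CCC2)[CH2:1]1` to the right side, and what molecule stands on each side? The step drawn here, read from left to right, is a 1,5-electrocyclisation of an N-vinyl nitrile imine. C5-C1 is the one new bond, and the drawing has no bond that breaks. Alongside it, N4-C7 rises to a double bond and C7-C1 drops to a single bond, while C5-N2, drawn as a triple bond on the left, is drawn as a double bond on the right. The reactant holds C1, C7, N4, N2 and C5 in an open chain, with the formal negative charge on N4 and the formal positive charge on N2. C1 is a methylene end, doubly bonded to C7, and C7 also carries a methyl group. At the far end of the chain, C5 carries a cyclobutyl group, attached through one carbon of that four-membered ring. The product is a neutral five-membered ring with two adjacent nitrogen atoms, N2 and N4, and no formal charges remain. In this ring C1 is a methylene carbon bonded to both C5 and C7. All energies are electronic energies in the gas phase; the geometries come from B3LYP-D3(BJ)/def2-SVP and stay the same at both levels; by reaction energy is meant the difference between the reactant and the product, each at its lowest located minimum. At B3LYP-D3(BJ)/def2-SVP this step's reaction energy is -39.6 kcal/mol; at ωB97M-V/def2-TZVP it is -50.0 kcal/mol; that is a shift of -10.4 kcal/mol. Over 153 counted steps of this class, the same change of level shifts the reaction energy by -11.4 kcal/mol in the median, by -12.7 kcal/mol to -10.4 kcal/mol in eight of ten; this step, one of those counted, lies at the upper end of that span. Given a further step of the class, its reaction energy at B3LYP-D3(BJ)/def2-SVP less 11.4 kcal/mol stands for the one at ωB97M-V/def2-TZVP, allowing 1.3 kcal/mol, as far as that span reaches from the median; the margin is on the shift between the two levels alone, not on how accurate either level is. For this step the rule yields -39.6 kcal/mol less 11.4 kcal/mol, that is -51.0 kcal/mol, against -50.0 kcal/mol at ωB97M-V/def2-TZVP, a gap of 1.0 kcal/mol, inside the margin; without the median shift the two values lie 10.4 kcal/mol apart.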